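`COC(=O)c1ccc([C:5]2=[CH:4][O:7][C:1]2(C)C)cc1>>COC(=O)c1ccc([C:5]([CH:4]=[O:7])=[C:1](C)C)cc1`

`C[C:1]1(C)[O:7][CH:4]=[C:5]1C#N>>C[C:1](C)=[C:5](C#N)[CH:4]=[O:7]`

The two reactions drawn here belong to one class: read from left to right, each is a four-electron ring opening of a 2H-oxete.

One substituent is swapped between the two structures, the group on C5: the 4-(methoxycarbonyl)phenyl member carries a benzene ring there with an ester group para to the ring carbon bonded to C5, and the cyano member carries a cyano group, its carbon bonded directly to C5. The rest of the two molecules is the same. Each starting material has a four-membered ring made of one oxygen and three carbons. Going round that ring, O7 is bonded to C1 and to C4, C4 bears one hydrogen and is double-bonded to C5, and C5 is bonded to C1, which bears two methyl groups.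

In both reactions O7-C1 breaks and the ring opens. That is the one bond broken, and no bond forms between atoms that were unconnected. O7-C4 rises to a double bond, C5-C1 rises to a double bond, and C4-C5 drops to a single bond. The swapped group therefore sits on a ring carbon whose bonds to C4 and C1 both change order, and that carbon is directly attached to C1, where O7-C1 breaks. Each product is an open-chain aldehyde: C4 and O7 make up the aldehyde group on C5, and C5 is double-bonded to C1, which still bears its two methyl groups.

A barrier means, for both members, the height above the reactant at its lowest located minimum; both levels are asked on one set of geometries, optimised at B3LYP-D3(BJ)/def2-SVP; the kind of energy and the medium stay the same throughout: electronic energy, in the gas phase; which barrier is the lower is said only for gaps over 1.0 kcal/mol.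

The barriers at M06-2X/def2-TZVP are 30.2 kcal/mol for the 4-(methoxycarbonyl)phenyl member and 28.0 kcal/mol for the cyano member, a gap of 2.2 kcal/mol with the cyano member as the lower.

For the 4-(methoxycarbonyl)phenyl member the barrier at ωB97M-V/def2-TZVP is 27.8 kcal/mol, for the cyano member it is 25.3 kcal/mol: the two lie 2.5 kcal/mol apart, and the cyano member has the lower barrier.

Set against M06-2X/def2-TZVP, ωB97M-V/def2-TZVP moves the 4-(methoxycarbonyl)phenyl member's barrier by -2.4 kcal/mol and the cyano member's by -2.7 kcal/mol; taken as the cyano member's barrier less the 4-(methoxycarbonyl)phenyl member's, the gap is -2.2 kcal/mol at M06-2X/def2-TZVP and -2.5 kcal/mol at ωB97M-V/def2-TZVP, a move of 0.3 kcal/mol.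

For the 368 pairs counted in this class, which 264 reactions make up, the sizes of the moves have these medians: 2.6 kcal/mol for a barrier, 0.2 kcal/mol for a gap; for eight of ten gaps the move is 0.4 kcal/mol or less; the order that is called at M06-2X/def2-TZVP, in 296 pairs, stands at ωB97M-V/def2-TZVP in 288, is turned round in none and is too close to call in 8; this pair is one of those counted.

For a further pair of this class, take the gap at M06-2X/def2-TZVP as the estimate of the gap at ωB97M-V/def2-TZVP, usually to within 0.4 kcal/mol; against a gap's 0.2 kcal/mol, a barrier's own median move is 2.6 kcal/mol: twice as much or more; none of these numbers says how accurate either level is.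

Here the gap moves by 0.3 kcal/mol and so lies within the 0.4 kcal/mol that eight of ten keep; and the order stands: the lower barrier is the cyano member's at M06-2X/def2-TZVP and at ωB97M-V/def2-TZVP.

How often such an estimate holds was counted on some computed cases of the class; for further cases it may hold less often.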